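The drawn step carries a para-nitrophenyl group and a trifluoromethyl group beside its reacting atoms: `O=[N+]([O-])c1ccc([C:4]2=[CH:9][C@@H:3]3[C:8](C(F)(F)F)=[CH:6][C@H:5]2[C:10](=O)[O:11]3)cc1>>O=[C:10]=[O:11].O=[N+]([O-])c1ccc(-[c:4]2[cH:5][cH:6][c:8](C(F)(F)F)[cH:3][cH:9]2)cc1`. The step drawn here, read from left to right, is a retro-Diels-Alder loss of carbon dioxide from the bicyclic adduct of a 2-pyrone and an alkyne. The reactant is a bicyclic lactone. Its six-membered carbocycle has C3 and C5 as bridgeheads and holds two drawn double bonds, C4-C9 and C6-C8. A lactone bridge spans the bridgeheads: C10, with its carbonyl oxygen, is bonded to C5, and the ring oxygen O11 is bonded to C3. Each bridgehead bears one hydrogen. The para-nitrophenyl group stands on C4, the neighbour of C5, and the trifluoromethyl group stands on C8, the neighbour of C3. Neither group stands on an atom of a breaking bond; each is one atom away from one. Two bonds break: C5-C10 and C3-O11. The bridge leaves as carbon dioxide, one of the two products, and in that molecule O11-C10 rises to a double bond. The other product is a biaryl in which the carbocycle has become a benzene ring, with the aryl group on C4 para to the trifluoromethyl group on C8. In that ring, C5-C6, C5-C4, C8-C3 and C3-C9, all drawn single in the reactant, gain double-bond character. A barrier is counted from the reactant at its lowest located minimum; every barrier here is an electronic energy at B3LYP-D3(BJ)/def2-SVP; nothing was optimised in a solvent model: the gas-phase geometries are kept, and the energy in such a model is computed on them as they are. This step has a barrier of 14.4 kcal/mol in the gas phase and one of 14.1 kcal/mol in a conductor-like polarizable continuum model of acetonitrile; that makes a shift of -0.3 kcal/mol. Among the steps counted for the class, 367 in all, the shift of the barrier has -1.0 kcal/mol as its median and -1.8 kcal/mol to -0.2 kcal/mol as the span of eight in ten; this step belongs to those counted and lies within that span. Should a further step of the class come up, take 1.0 kcal/mol off its barrier in the gas phase to estimate the one in the conductor-like model of acetonitrile, in most cases within 0.8 kcal/mol, the span's greatest distance from the median; the margin takes up the spread of the shift: how near a continuum model comes to a real solvent is another matter; the margin of this class is larger than half of its median shift (0.8 kcal/mol against 1.0 kcal/mol): in eight of ten counted steps the barrier shifts the same way, by -1.8 kcal/mol at one end and -0.2 kcal/mol at the other. Carried out on this step, the rule gives 14.4 kcal/mol less 1.0 kcal/mol, that is 13.4 kcal/mol; in the conductor-like model of acetonitrile the calculation finds 14.1 kcal/mol, so that 0.7 kcal/mol lies between the two, inside the margin; without the 1.0 kcal/mol of the rule the gap is 0.3 kcal/mol, the smaller of the two: here the 1.0 kcal/mol takes the estimate further off.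

How often such an estimate holds was counted on some computed cases of the class; for further cases it may hold less often.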